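Look first at what is drawn: `O=[C:8]=[C:1](Cl)Cl` and `CCC[C:5]#[C:4]C`. What sits on the atoms that can react? In the ketene, C8 carries the oxygen and has C1 as its only carbon neighbour, and C1 carries two chlorine atoms. In the alkyne, the two carbons of the triple bond carry different groups: C4 has a methyl group and C5 has a propyl group. Both molecules have two distinct ends, and you can join them in two ways. Both ways close a ring of four carbon atoms.

What are the two ways? On the lighter-group carbon to carbonyl carbon path, the methyl-bearing C4 bonds to the carbonyl carbon C8, and C5 bonds to C1: `O=[C:8]=[C:1](Cl)Cl.CCC[C:5]#[C:4]C>>CCC[C:5]1=[C:4](C)[C:8](=O)[C:1]1(Cl)Cl`. On the heavier-group carbon to carbonyl carbon path, the propyl-bearing C5 bonds to C8, and C4 bonds to C1: `O=[C:8]=[C:1](Cl)Cl.CCC[C:5]#[C:4]C>>CCC[C:5]1=[C:4](C)[C:1](Cl)(Cl)[C:8]1=O`. Each path forms two new bonds, and on each path C1-C8 drops to a single bond. C4-C5 is drawn triple on the left of each arrow and double on the right.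

That leaves the questions open. Do the two new bonds keep pace, or does one run ahead? How high is each barrier? Which path comes out with the smaller one?

To follow the bonds you need a yardstick, and the bond orders are of Wiberg's kind, in the IAO basis, at B3LYP-D3(BJ)/def2-SVP.

Begin with the lighter-group carbon to carbonyl carbon path. What do you find at its transition state? The optimised structure has lengths of 2.78 Å for C1-C5 and 1.75 Å for C8-C4 at the transition state of the lighter-group carbon to carbonyl carbon path. Which new bond has come further there? At the transition state of the lighter-group carbon to carbonyl carbon path, C8-C4 is further along than C1-C5.

Now turn to the heavier-group carbon to carbonyl carbon path, where C8 and C1 have exchanged partners. What does its transition state look like? The calculation finds lengths of 2.81 Å for C1-C4 and 1.73 Å for C8-C5 at the transition state of the heavier-group carbon to carbonyl carbon path. Which bond has come further this time? C8-C5 is further along than C1-C4 at the transition state of the heavier-group carbon to carbonyl carbon path.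

Now for the energies. The level is ωB97M-V/def2-TZVP//B3LYP-D3(BJ)/def2-SVP in the gas phase, the energies are given in electronic energy and a barrier is counted from the separated molecules, unless something else is named. How high is each barrier? From the lighter-group carbon to carbonyl carbon path to the heavier-group carbon to carbonyl carbon path the barrier in electronic energy above the separated molecules at ωB97M-V/def2-TZVP//B3LYP-D3(BJ)/def2-SVP in the gas phase goes up by 2.0 kcal/mol, from 9.9 kcal/mol to 11.9 kcal/mol. Which path does the calculation favour? The lighter-group carbon to carbonyl carbon path is favoured over the heavier-group carbon to carbonyl carbon path, of the paths computed.

What sets the two transition states apart? Start with where they sit along their paths. The transition state is early in both paths. How do the paths compare in the progress of their forming bonds? The two paths are about the same in the mean share of their change in bond order that the two forming bonds have made and the synchronicity, all at the transition state.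

Do the products separate the paths? Each ring holds a carbonyl carbon, a carbon with two chlorines and the two carbons of the former triple bond, in a different arrangement. The reaction energy in electronic energy between the separate, relaxed molecules of the two sides at ωB97M-V/def2-TZVP//B3LYP-D3(BJ)/def2-SVP in the gas phase on the lighter-group carbon to carbonyl carbon path, -58.8 kcal/mol, and that on the heavier-group carbon to carbonyl carbon path, -59.1 kcal/mol, are about the same.

And what do the two barriers look like at the level of the geometries? The barrier in electronic energy above the separated molecules at B3LYP-D3(BJ)/def2-SVP in the gas phase on the heavier-group carbon to carbonyl carbon path, 5.7 kcal/mol, is higher than that on the lighter-group carbon to carbonyl carbon path, 3.9 kcal/mol.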